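`CC(C)OC[C@@:8]1([Cl:1])[N:6]=[N:4]1`

The bonds in play are C8-N6 and C8-N4, in `CC(C)OC[C@@:8]1([Cl:1])[N:6]=[N:4]1>>CC(C)OC[C:8][Cl:1].[N:6]#[N:4]`. The step drawn here, read from left to right, is a loss of dinitrogen from a diazirine to a carbene. The reactant `CC(C)OC[C:8]1([Cl:1])[N:6]=[N:4]1` has a three-membered ring of one carbon and two nitrogens, with a double bond between the nitrogens. C8 is the ring carbon; N6 and N4 are the ring nitrogens. Both marked bonds break, which opens the ring at C8 and leaves N6 and N4 bonded to each other alone. The product side has no bond between a new pair of atoms. N6-N4, drawn double in the ring, rises to a triple bond in dinitrogen `[N:6]#[N:4]`, one of the two product molecules. The other product, `CC(C)OC[C:8][Cl:1]`, is the carbene, and C8 is its carbene carbon. Two substituents sit at C8: the chlorine Cl1 and a methylene carbon, which carries the ether oxygen and its isopropyl group. N6 and N4 carry no substituents. C8 is drawn with four bonds in the reactant and two in the carbene. Throughout this class one molecule becomes two; the level is B3LYP-D3(BJ)/def2-SVP in the gas phase, for geometries and harmonic frequencies too; for both reaction energies the reactant side's energy is taken off the product side's: a difference between the separate, relaxed molecules of the two sides; free energies are for ideal gases at 298.15 K, each species at 1 atm. This step has an electronic reaction energy of 13.5 kcal/mol; in free energy it stands at -0.5 kcal/mol: a correction of -14.0 kcal/mol. The entropy term alone comes to -10.9 kcal/mol: two molecules move and turn freely where one did, and what was vibration is now free motion; beside the entropy term stands -3.1 kcal/mol of zero-point energy and thermal enthalpy. Over 8,144 computed steps of every class in which one molecule becomes two (up to 24 non-hydrogen atoms), around a median of -15.1 kcal/mol, four in five of the corrections lie from -17.1 kcal/mol to -13.3 kcal/mol; for a step whose class is not counted, that gives: electronic reaction energy less 15.1 kcal/mol, margin 2.0 kcal/mol. That margin comes from the steps counted, most of which lose a small molecule, and does not hold for every class: many steps that split a molecule take off about 18 kcal/mol. In this class by itself 107 steps are counted: a median correction of -14.3 kcal/mol, with four in five from -14.8 kcal/mol to -12.9 kcal/mol; this step lies inside that range. The class's rule gives a further step's reaction energy in free energy as its electronic reaction energy less 14.3 kcal/mol, give or take 1.4 kcal/mol, as far as that range reaches from the median; neither margin says how accurate a reaction energy is at this level: each measures the spread of the correction. For this step the count of molecules alone leads to -1.6 kcal/mol, the calculation to -0.5 kcal/mol: a gap of 1.1 kcal/mol, inside the count's margin of 2.0 kcal/mol. With the class's median instead, 13.5 kcal/mol less 14.3 kcal/mol makes -0.8 kcal/mol, 0.3 kcal/mol away from the computed -0.5 kcal/mol, inside the class's margin of 1.4 kcal/mol; the nearer estimate is the class's. This step's electronic reaction energy is better taken from ωB97M-V/def2-TZVP, which on the same geometries gives +7.4 kcal/mol.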